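What happens, bond by bond, in `CC/[CH:2]=[S+:8]/[O-:7].FC(F)(F)[C:6]#[CH:3]>>CC[C@@H:2]1[S:8][O:7][CH:3]=[C:6]1C(F)(F)F`?

Start with the bonds. Two have to form, C2-C6 and O7-C3. As drawn, C2-S8 drops to a single bond, and C6-C3 goes from a triple bond to a double bond. Nothing has to break outright. The product is a five-membered ring of C2, S8, O7, C3 and C6. The step drawn here, read from left to right, is a 1,3-dipolar cycloaddition of a sulfine (a thiocarbonyl oxide) to an alkyne. Partner A is `CC/[CH:2]=[S+:8]/[O-:7]`, which bears C2, O7 and S8, and partner B is `[CH:3]#[C:6]C(F)(F)F`, which bears C3 and C6.

Now look at what sits on the reacting atoms. C2 carries an ethyl group and one hydrogen, C6 carries the trifluoromethyl group, and C3 carries only a hydrogen. S8 stands between C2 and O7. That leaves three things to ask. How far has each new bond come at the saddle point? Which partner gives electrons? How high is the pass, and where does the step end?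

The optimised saddle point has lengths of 2.34 Å for C2-C6 and 2.02 Å for O7-C3 at the transition state, along with a single imaginary frequency of 418i cm-1. The finished ring has C2-C6 at 1.52 Å at the product end of the path and O7-C3 at 1.34 Å. For the next numbers, the charges are IAO charges and the bond orders are of Wiberg's kind, in the IAO basis, at B3LYP-D3(BJ)/def2-SVP. Of the new bonds, C2-C6 has made 28% of its change in bond order at the transition state, and O7-C3 has made 30% of its change in bond order. O7-C3 and C2-C6 are about equally far along at the transition state. The bonds already drawn in the partners carry a C2-S8 bond order of 1.40 at the transition state, a C6-C3 bond order of 2.46 and an S8-O7 bond order of 1.14. As for where this point lies, the transition state is early, and the path has a single stage.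

Now the electrons. At this point partner A has given up 0.07 e of charge at the transition state, and partner B has taken up 0.07 e of charge at the transition state. Turning to the frontier orbitals, the gap from the HOMO of partner A to the LUMO of partner B at B3LYP-D3(BJ)/def2-SVP, 6.4 eV, is smaller than the gap from the HOMO of partner B to the LUMO of partner A at B3LYP-D3(BJ)/def2-SVP, 6.9 eV.

That brings us to the height of the pass. Energies are given in electronic energy at ωB97M-V/def2-TZVP//B3LYP-D3(BJ)/def2-SVP in the gas phase, unless something else is named, and a barrier is counted from the complex of the two partners. The calculation gives a barrier of 21.8 kcal/mol in electronic energy above the complex of the two partners at ωB97M-V/def2-TZVP//B3LYP-D3(BJ)/def2-SVP in the gas phase. What does bending each partner into shape cost? Here the electronic distortion energy of partner B at B3LYP-D3(BJ)/def2-SVP in the gas phase, 10.8 kcal/mol, is larger than that of partner A, 9.7 kcal/mol. And where does the step end? The computed path closes with a -54.7 kcal/mol reaction energy in electronic energy between the minima at the two ends of the path at ωB97M-V/def2-TZVP//B3LYP-D3(BJ)/def2-SVP in the gas phase.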